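Start with the bonds that have to be made and broken, as drawn: `CS[C:8](=[S:1])[O:2][C:3]1(C(F)F)CCC[CH2:4]1>>CS[C:8]([SH:1])=[O:2].FC(F)[C:3]1=[CH:4]CCC1`. H4-S1 forms, H4-C4 breaks and C3-O2 breaks. The step drawn here, read from left to right, is a Chugaev elimination.

The starting material `CS[C:8](=[S:1])[O:2][C:3]1(C(F)F)CCC[CH2:4]1` carries a five-membered carbon ring. C3 in that ring bears the difluoromethyl group and O2, and its neighbour C4 bears H4. O2 is joined to C8, which holds S1 by a double bond and also carries a methylthio group. Follow the atoms round and S1, C8, O2, C3, C4 and H4 make up the ring of six atoms at the transition state. C4-C3 rises to a double bond in the ring product `FC(F)C1=CCCC1`. O2-C8 rises to a double bond and C8-S1 drops to a single bond in the other product, `CSC(=O)S`.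

How high is the barrier for this shift of atoms, and from where is it counted? How far does the number move with the level of theory?

For the energies, one convention applies: unless something else is named, an energy here is an electronic energy at ωB97M-V/def2-TZVP on geometries from B3LYP-D3(BJ)/def2-SVP in the gas phase and a barrier is counted from the reactant at its lowest located minimum. Read this way, the step has a barrier of 33.8 kcal/mol at ωB97M-V/def2-TZVP//B3LYP-D3(BJ)/def2-SVP in the gas phase, in electronic energy, above the reactant at its lowest located minimum.

One molecule starts the step, so the count involves one partner alone. The path offers a zero of its own, the minimum reached by following the saddle point back. Counted from there, the calculation has a barrier of 33.8 kcal/mol at ωB97M-V/def2-TZVP//B3LYP-D3(BJ)/def2-SVP in the gas phase, in electronic energy, above the minimum at the reactant end of the path.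

Now hold the structures still and change the level. One set of structures, the saddle point and the minima on both sides as optimised at B3LYP-D3(BJ)/def2-SVP, gives a barrier in electronic energy above the reactant at its lowest located minimum in the gas phase of 27.6 kcal/mol at B3LYP-D3(BJ)/def2-SVP, 25.6 kcal/mol at B3LYP-D3(BJ)/def2-TZVP, 34.8 kcal/mol at M06-2X/6-311+G(d,p), 30.1 kcal/mol at PBE0-D3(BJ)/def2-SVP and 33.8 kcal/mol at ωB97M-V/def2-TZVP.

How far does each figure move from the level of the geometries? For the first comparison, set against B3LYP-D3(BJ)/def2-SVP, B3LYP-D3(BJ)/def2-TZVP//B3LYP-D3(BJ)/def2-SVP lowers the barrier, counted from the reactant at its lowest located minimum, by 2.0 kcal/mol; both barriers are in electronic energy in the gas phase. Next, set against B3LYP-D3(BJ)/def2-SVP, M06-2X/6-311+G(d,p)//B3LYP-D3(BJ)/def2-SVP raises the barrier, counted from the reactant at its lowest located minimum, by 7.2 kcal/mol; both barriers are in electronic energy in the gas phase. For the third pair, set against B3LYP-D3(BJ)/def2-SVP, PBE0-D3(BJ)/def2-SVP//B3LYP-D3(BJ)/def2-SVP raises the barrier, counted from the reactant at its lowest located minimum, by 2.5 kcal/mol; both barriers are in electronic energy in the gas phase.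

Where does the step lead? The step has a reaction energy of 1.0 kcal/mol at B3LYP-D3(BJ)/def2-SVP in the gas phase, in electronic energy, between the minima at the two ends of the path. It also has a reaction energy of 1.8 kcal/mol at ωB97M-V/def2-TZVP//B3LYP-D3(BJ)/def2-SVP in the gas phase, in electronic energy, between the minima at the two ends of the path.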